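What can be read off the drawing before any number is asked for? The reactant `C=[CH:2][N:1](N)C[CH:8]=[O:5]` has N1 at its centre. N1 carries a vinyl group through C2, an amino group, and a methylene that leads on to the aldehyde carbon C8 with its oxygen O5. The product `C=[CH:2][O:5][CH:8]1C[N:1]1N` holds a three-membered ring of N1, C8 and that same methylene, and the vinyl group now sits on O5. Three bonds are rewritten between the two drawings: N1-C8 forms, C2-O5 forms, and N1-C2 breaks. The carbonyl bond C8-O5 drops to a single bond. The reacting atoms N1, C8, O5 and C2 make a ring of four atoms at the transition state.

What would one say from the structures alone? The forecaster reasoned that the lone pair on N1 would attack C8 as the opening event. It reasoned that this attack would push electron density onto O5 and make the oxygen eager to add to C2. The forecaster thought that the oxygen's addition would then expel N1 from C2, so that C2-O5 should change before N1-C2. The forecaster pictured the path as two stages: ring closure should come, then the vinyl transfer with the scission at nitrogen. It reasoned that trading a carbonyl double bond for a small ring should cost energy, so the transition state was expected to be late. For the barrier the forecaster expected a value set by a four-membered shift with nothing to stabilise charge.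

Each of these claims needs a number. What has to be fixed beforehand is the meaning of the quantities: charges are IAO charges and bond orders are Wiberg bond orders in the IAO basis. On the energies, energies are given in electronic energy at B3LYP-D3(BJ)/def2-SVP in the gas phase, unless something else is named, and a barrier is counted from the minimum at the reactant end of the path.

Where do the atoms stand near the start of the stretch, and what has been paid there? The bonds to watch are the closing contact at C8 and the two bonds at C2: at 24% of the stretch of the path in which the bonds change the electronic energy at B3LYP-D3(BJ)/def2-SVP in the gas phase is 45.1 kcal/mol above the minimum at the reactant end of the path, with N1-C8 at 1.80 Å (bond order 0.32), C2-O5 at 2.26 Å (0.04), N1-C2 at 1.44 Å (1.01).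

How is the sequence among the bonds settled? For the ring closure against the oxygen's new bond, along the path C2-O5 lags behind N1-C8. Set against the bond that is given up, along the path N1-C2 lags behind N1-C8. That leaves the pair at C2, and there the blind forecast that C2-O5 would change before N1-C2 along the path stays open: the calculation does not settle it. Regarding the number of stages, the forecast that the path would run in two stages does not hold: the path runs in one stage.

Where on this stretch is the top? In the calculation the transition state lies at 63% of the stretch of the path in which the bonds change. The blind forecast that the transition state would be late holds: judged by how far the bond changes have come, the transition state is late.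

How high is that top? The path's own level yields a barrier of 83.9 kcal/mol in electronic energy above the minimum at the reactant end of the path at B3LYP-D3(BJ)/def2-SVP in the gas phase. A second functional on the same geometries returns a barrier of 79.8 kcal/mol in electronic energy above the minimum at the reactant end of the path at ωB97M-V/def2-TZVP//B3LYP-D3(BJ)/def2-SVP in the gas phase. As to the height, the blind forecast of 43.0 kcal/mol for the barrier in electronic energy above the minimum at the reactant end of the path at B3LYP-D3(BJ)/def2-SVP in the gas phase lies 40.9 kcal/mol under the calculated value.

What remains to be checked is the far end of the stretch, with the same three bonds under view: at 100% of the stretch of the path in which the bonds change the electronic energy at B3LYP-D3(BJ)/def2-SVP in the gas phase is 56.4 kcal/mol above the minimum at the reactant end of the path, with N1-C8 at 1.40 Å (bond order 0.99), C2-O5 at 1.41 Å (0.96), N1-C2 at 2.16 Å (0.11).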